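The drawing to start from has a trimethylsilyl group on a methylene carbon, and that methylene carbon stands next to a ketone: `C[Si:2](C)(C)[CH2:9][C:5](CC#N)=[O:4]>>C[Si:2](C)(C)[O:4][C:5](CC#N)=[CH2:9]`. As drawn, from left to right, this step is a 1,3-shift of a silyl group from carbon to oxygen.

Take the reactant `C[Si:2](C)(C)[CH2:9][C:5](=[O:4])CC#N` atom by atom. Si2 carries three methyl groups, and its fourth bond goes to C9. C9 is a methylene carbon with two hydrogens, and it links Si2 to C5. C5 is the carbonyl carbon: it holds O4 by a double bond, C9 on one side, and on the other a cyanomethyl arm, a methylene carbon that ends in the cyano group. O4 bears nothing except C5. Read along the chain, the reacting atoms run Si2, C9, C5, O4, so silicon and oxygen stand at the two ends of a chain of four atoms, with two carbons between them. No hydrogen changes place, and the molecule takes up nothing from outside: reactant and product are isomers.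

Four bonds change, all among these four atoms. Si2-O4 forms and Si2-C9 breaks. C9-C5 rises to a double bond, and C5-O4 drops to a single bond. The product `[CH2:9]=[C:5](CC#N)[O:4][Si:2](C)(C)C` is a silyl enol ether: O4 now bears the trimethylsilyl group, and C9 is a methylene end, doubly bonded to C5, which keeps the cyanomethyl arm.

Gas phase, electronic energies, barriers from the reactant at its lowest located minimum; the geometries come from B3LYP-D3(BJ)/def2-SVP. This step's barrier reads 34.9 kcal/mol at M06-2X/def2-TZVP and 34.0 kcal/mol at ωB97M-V/def2-TZVP, a move by -0.9 kcal/mol. The class's own record, 135 steps computed alike: a median move of -0.6 kcal/mol, eight of ten from -1.0 kcal/mol to -0.4 kcal/mol: this step lies inside that span. The barrier at M06-2X/def2-TZVP with the class's median added came within 0.4 kcal/mol of the barrier at ωB97M-V/def2-TZVP in eight of ten or more of these steps: allow for as much on a next step of the class. For this step too the sum came within the allowance: 34.3 kcal/mol, 0.3 kcal/mol from its barrier at ωB97M-V/def2-TZVP; without the median added the miss is 0.9 kcal/mol; this step is one of the 135 steps counted.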